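A: How high is the barrier in these molecules?

B: Begin at the drawings and leave the energies for later. The step, each time, is a turn about the bond that joins two aromatic rings, by way of the flat form.

A: Where do the figures come from?

B: Behind structures and energies stands OrbMol v2 (a neural network potential). We read the structures first, one at a time, and turn to the energies afterwards.

A: Show me the first molecule, then.

B: `C(c1c(F)ccc(F)c1)n1[c:4]([c:8]([c:2]2cc(ccc12)Cl)-[c:1]1[c:3](ccc[cH:6]1)O)[C:5](O)=O`, compound P. One half is an indole with a chlorine on its benzene ring and a fluorinated benzyl group on the ring nitrogen, and the other half is a benzene ring hanging from C8. Around C8-C1 of compound P, C4 bears an acyl carbon, C2 belongs to a fused ring, C3 bears a hydroxy group and C6 bears a hydrogen.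

A: Which edges meet as the rings pass?

B: At the saddle point C4 of compound P faces C6 and C2 faces C3. Before the turn the angle between the two ring planes of compound P is about 60°, at the saddle point 3°, after the turn about 75°. Where C4 of compound P passes C6, C5···H6 closes to 2.13 Å at the saddle.

A: Does anything else move along with the axis?

B: A turn about C5-C4 of compound P comes with the motion.

A: Now the next drawing, please.

B: `[c:14]1(c2c(ccc(c2)Cl)[nH]c1)-[c:17]1c[nH][c:10]([c:9]1-[c:12]1[c:15]2c(ccc(c2)Cl)[nH][cH:16]1)C(OC)=[O:11]`, compound Q. A pyrrole ring with a methyl ester sits at the centre and meets a chloroindole at C9-C12. That indole has a chlorine on its benzene ring and a hydrogen on its nitrogen, and the pyrrole nitrogen carries a hydrogen too. Next to the axis of compound Q, C15 belongs to a fused ring, C16 bears a hydrogen, C10 bears an acyl carbon and C17 bears an aryl ring. In the flat form of compound Q C10 lines up with C16, and C17 with C15. Before the turn the angle between the two ring planes of compound Q is about 45°, at the transition state 2°, after the turn about 45°. On the edge where C10 of compound Q faces C16, the closest contact at the transition state is O11···H16 at 1.91 Å. The group joined through C17-C14 of compound Q turns as well.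

A: And the last one?

B: `c1(C)c[o:25][c:23]([c:18]1[C:22](=O)O)-[c:20]1[cH:21]cc2C(C)(CCCc2[c:24]1[OH:19])C`, compound R. A furan ring with a methyl group is joined to a benzene ring, and that benzene ring is fused to a saturated carbon ring with paired methyl groups on one carbon. Around C20-C23 of compound R, C18 bears an acyl carbon, O25 is bare, C24 bears a hydroxy group and C21 bears a hydrogen. At the saddle point C24 of compound R faces O25 and C21 faces C18. The twist about C20-C23 of compound R reads 11° in the transition state, against about 45° before the turn and about 45° after the turn. At the saddle point, where C24 of compound R meets O25, H19···O25 is down to 1.77 Å. The group joined through C18-C22 of compound R turns as well.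

A: With all the edges in view, how do the barriers rank?

B: Let us take the energies in drawing order and then line them up. Values are gas-phase electronic energy, counted from the starting form. The first drawing has a saddle point 15.7 kcal/mol above the start for compound P. Each barrier comes from one starting conformer only. End minus start of compound P comes to 0.1 kcal/mol, and the two count as level. The second drawing carries a 9.9 kcal/mol barrier for compound Q. The end of compound Q lies 1.1 kcal/mol above the start. The final entry is a barrier of 3.9 kcal/mol for compound R. End minus start of compound R comes to 0.0 kcal/mol, and the two count as level.

A: And the order, stated plainly?

B: The barriers rise in the order compound R, compound Q, compound P.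

A: May I put each gap down to the axis alone?

B: These are different molecules, so a gap in barrier need not come from the axis alone.

A: How far did the search for saddle points go?

B: Each molecule has one located saddle point here, and more may exist.

A: And what stands behind the energies themselves?

B: The potential aims to copy ωB97M-V in def2-TZVPD.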